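In the reactant `C#[C:6][O:3][CH:4](N)[O:8]C` the carbon C4 carries four different neighbours: a hydrogen, an amino group, the oxygen O3 and the oxygen O8. O3 links C4 to C6, the inner carbon of a terminal ethynyl group; O8 bears a methyl group. The products are `N[CH:4]=[O:3]` and `C#[C:6][O:8]C`. Reading one side against the other gives the list of changes. O8-C6 forms. O3-C6 breaks. C4-O8 breaks. C4-O3 rises to a double bond. The ethynyl group thus passes from one oxygen to the other across C4, and the reacting atoms C4, O3, C6 and O8 close a ring of four atoms at the transition state.

From the structures alone, the forecaster reasoned that a four-centre exchange at a saturated carbon should be costly, and that a linear alkyne carbon would not enter such a ring easily. It expected the amino group to push its lone pair toward C4 as the methoxy oxygen leaves, so that the departure would be assisted. The pull toward the amide carbonyl group should, in the forecaster's view, temper the cost further. The forecaster pictured C4-O8 loosening first and the freed O8 then adding to C6. It therefore expected a path in two stages, an ionisation-like stretching that would be followed by the transfer of the ethynyl group. The transition state was expected to sit about midway along the path.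

Two conventions are needed to follow the path itself. For the bonds, by bond order is meant the Wiberg bond order in the IAO basis, by charge the IAO charge. For the energies, barriers are counted from the minimum at the reactant end of the path; unless something else is named they are given in electronic energy, in the gas phase, at B3LYP-D3(BJ)/def2-SVP.

The place to begin is the reactant end of the bond-changing stretch, where the distance between O8 and C6 across the ring is the thing to look at beside the two bonds that are still those of the drawn reactant. There, 2% into the stretch of the path in which the bonds change, the electronic energy at B3LYP-D3(BJ)/def2-SVP in the gas phase stands at 20.7 kcal/mol above the minimum at the reactant end of the path; O8-C6 is 2.11 Å long (bond order 0.07), O3-C6 is 1.32 Å long (1.11), C4-O8 is 1.43 Å long (0.91).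

What comes next is the top of the profile. The calculation gives a barrier in electronic energy above the minimum at the reactant end of the path at B3LYP-D3(BJ)/def2-SVP in the gas phase that comes to 54.9 kcal/mol. A single-point energy on the same geometry yields a barrier in electronic energy above the minimum at the reactant end of the path at ωB97M-V/def2-TZVP//B3LYP-D3(BJ)/def2-SVP in the gas phase that comes to 55.9 kcal/mol. As to the height, the blind forecast of 40.0 kcal/mol for the barrier in electronic energy above the minimum at the reactant end of the path at B3LYP-D3(BJ)/def2-SVP in the gas phase lies 14.9 kcal/mol under the calculated value.

Where on the path does this maximum lie? The transition state lies at 45% of the stretch of the path in which the bonds change. The blind forecast that the transition state would be central holds: judged by how far the bond changes have come, the transition state is central.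

Just beyond the summit the two carbon-oxygen contacts at C6 deserve attention, and so does the bond from C4 to the methoxy oxygen. In the computed path, 49% into the stretch of the path in which the bonds change, the electronic energy at B3LYP-D3(BJ)/def2-SVP in the gas phase stands at 54.5 kcal/mol above the minimum at the reactant end of the path; O8-C6 is 1.49 Å long (bond order 0.77), O3-C6 is 1.51 Å long (0.72), C4-O8 is 1.82 Å long (0.39).

Which of the two breaking bonds gives way sooner? Here along the path O3-C6 lags behind C4-O8. For the pair made of the breaking bond at C4 and the new bond at C6, the blind forecast that C4-O8 would change before O8-C6 along the path has the numbers leaning against it: just beyond the summit they put O8-C6 ahead, though not by enough on every measure for a firm call. On the question of how the whole exchange is divided, the forecast that the path would run in two stages does not hold: along the path the bonds change in one stage.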